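`C[CH2:5][OH:6].COC[C:4](c1ccc(Cl)cc1)=[O:7]`

C5 of the alcohol `C[CH2:5][OH:6]` carries a methyl group, the hydrogen H5 and the oxygen O6, and O6 carries the hydrogen H6. C4 of the ketone `COC[C:4](=[O:7])c1ccc(Cl)cc1` is a carbonyl carbon double-bonded to O7, with a chlorophenyl ring on one side and a methoxymethyl group on the other. The chlorine stands para on that ring. The reaction as drawn is `C[CH2:5][OH:6].COC[C:4](c1ccc(Cl)cc1)=[O:7]>>C[CH:5]=[O:6].COC[C@H:4](c1ccc(Cl)cc1)[OH:7]`. As drawn, from left to right, this step is an uncatalysed transfer of two hydrogens from an alcohol to a carbonyl group. H5-C5 and O6-H6 break, while H5-C4 and H6-O7 form. C5-O6 rises to a double bond and C4-O7 drops to a single bond. The products are the aldehyde `CC=O` and the secondary alcohol `COC[C@@H](O)c1ccc(Cl)cc1`.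

The forecaster reasoned that this transfer between neutral partners would be difficult. It reasoned that H5 would have to leave a carbon that it mistook for unactivated, though this C-H is α to oxygen, and attack a carbonyl carbon stabilised by conjugation with the chlorophenyl ring. The forecaster expected a high barrier. The forecaster thought that the passage of H6 between the two oxygens would be the easy part, and that the shift of H5 would be the hard motion. So H5-C5 should change before H6-O7. The forecaster expected a central transition state because the reaction should be close to thermoneutral and the reorganisation should be considerable. Since everything should pass through one saddle point, the forecaster expected a path in one stage.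

Turning to the calculation, the level is B3LYP-D3(BJ)/def2-SVP in the gas phase, the energies are given in electronic energy and a barrier is counted from the complex of the two partners, unless something else is named. Throughout, bond orders are Wiberg bond orders in the IAO basis. Take H5 and H6 on the way up: at 25% of the stretch of the path in which the bonds change, the electronic energy at B3LYP-D3(BJ)/def2-SVP in the gas phase is 20.5 kcal/mol above the complex of the two partners, with H5-C4 at 1.68 Å (bond order 0.12), H6-O7 at 1.47 Å (0.17), H5-C5 at 1.12 Å (0.82), O6-H6 at 0.99 Å (0.70).

Where does the transition state lie? The transition state is reached at 48% of the stretch of the path in which the bonds change. How far have the four bonds moved by then? The blind forecast that the transition state would be central holds: the four forming and breaking bonds have made 52% of their change in bond order at the transition state, on average: by that measure (under 40% early, over 60% late) it is central; where it lies on the way, in per cent of the stretch, is another measure.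

How high is the transition state? The same geometry carries a 36.9 kcal/mol barrier at ωB97M-V/def2-TZVP//B3LYP-D3(BJ)/def2-SVP in the gas phase, in electronic energy, above the complex of the two partners. On the path itself the top stands at a 33.6 kcal/mol barrier at B3LYP-D3(BJ)/def2-SVP in the gas phase, in electronic energy, above the complex of the two partners. The blind forecast of 40.0 kcal/mol for the barrier in electronic energy above the complex of the two partners at B3LYP-D3(BJ)/def2-SVP in the gas phase was 6.4 kcal/mol too high.

Do the bonds change together or one after the other? Along the path H6-O7 and H5-C4 change together. The blind forecast that H5-C5 would change before H6-O7 along the path stays open: the calculation does not settle it. How many stages does the path have? The forecast that the path would run in one stage holds: the path has a single stage.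

Past the saddle point, look at H5 and H6 again: at 98% of the stretch of the path in which the bonds change, the electronic energy at B3LYP-D3(BJ)/def2-SVP in the gas phase is 18.9 kcal/mol above the complex of the two partners, with H5-C4 at 1.11 Å (bond order 0.84), H6-O7 at 0.98 Å (0.77), H5-C5 at 1.79 Å (0.07), O6-H6 at 1.67 Å (0.10). The point at 98% of that stretch is not the path's end: its energy stands 13.3 kcal/mol above the minimum at the product end of the path. The calculation gives a reaction energy of 5.6 kcal/mol at B3LYP-D3(BJ)/def2-SVP in the gas phase, in electronic energy, between the minima at the two ends of the path.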